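The left side of `C[C@H:6]1[CH:2]=[C:5](c2ccncc2)[CH2:8][C:3]1=[O:7]>>C/[CH:6]=[CH:2]/[C:5](c1ccncc1)=[CH2:8].[C-:3]#[O+:7]` is a ketone in a five-membered ring. The carbonyl carbon C3, bearing O7, has two ring neighbours: C6, which carries a methyl group and one hydrogen, and C8, a methylene carbon. C6 is bonded onward to C2 and C8 onward to C5, and C2 and C5 share the ring's double bond. C5 also carries a pyridine ring, joined through the ring carbon opposite the ring nitrogen.

What must happen to these atoms? The right side holds `[CH2:8]=[C:5](/[CH:2]=[CH:6]/C)c1ccncc1` and `[C-:3]#[O+:7]`. C6-C3 breaks and C8-C3 breaks, so C3 leaves the ring with O7 as carbon monoxide, drawn with a triple bond. C6-C2 rises to a double bond, C5-C8 rises to a double bond, and C2-C5 drops to a single bond. The four carbons left behind form an open chain with the methyl group at C6 and a methylene end at C8, and C5 keeps the pyridine ring.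

The step drawn here, read from left to right, is a cheletropic loss of carbon monoxide from a cyclic ketone to a diene.

Where were the structures found? The saddle point and the minima on both sides were optimised at B3LYP-D3(BJ)/def2-SVP in the gas phase, and every other level below is a single point on those structures. That leaves three open questions. How high is the saddle point above the ketone? How far apart in energy do the two sides of the step lie? And how far do these numbers differ from level to level?

Take the height and the energy of the step at the level of the structures. Here, unless something else is named, an energy here is an electronic energy at B3LYP-D3(BJ)/def2-SVP in the gas phase, and a barrier is counted from the reactant at its lowest located minimum. The calculation gives the step a 52.6 kcal/mol barrier in electronic energy above the reactant at its lowest located minimum at B3LYP-D3(BJ)/def2-SVP in the gas phase. Between the ketone and its two products there stands a reaction energy of 30.2 kcal/mol in electronic energy between the separate, relaxed molecules of the two sides at B3LYP-D3(BJ)/def2-SVP in the gas phase.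

What do the other levels give? Start with the two that share a basis set of their own. The first of them gives a 51.1 kcal/mol barrier in electronic energy above the reactant at its lowest located minimum at B3LYP/6-31G(d)//B3LYP-D3(BJ)/def2-SVP in the gas phase. For the two sides of the step, it has a reaction energy of 25.9 kcal/mol in electronic energy between the separate, relaxed molecules of the two sides at B3LYP/6-31G(d)//B3LYP-D3(BJ)/def2-SVP in the gas phase. In electronic energy in the gas phase, the change from B3LYP-D3(BJ)/def2-SVP to B3LYP/6-31G(d)//B3LYP-D3(BJ)/def2-SVP lowers the barrier, counted from the reactant at its lowest located minimum, by 1.4 kcal/mol.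

And the second of the pair? Its single point gives a 50.4 kcal/mol barrier in electronic energy above the reactant at its lowest located minimum at B3LYP-D3(BJ)/6-31G(d)//B3LYP-D3(BJ)/def2-SVP in the gas phase. The two sides of the step then stand at a reaction energy of 29.4 kcal/mol in electronic energy between the separate, relaxed molecules of the two sides at B3LYP-D3(BJ)/6-31G(d)//B3LYP-D3(BJ)/def2-SVP in the gas phase. In electronic energy in the gas phase, the change from B3LYP-D3(BJ)/def2-SVP to B3LYP-D3(BJ)/6-31G(d)//B3LYP-D3(BJ)/def2-SVP lowers the barrier, counted from the reactant at its lowest located minimum, by 2.1 kcal/mol.

Two levels remain, and they too share a basis set. What does the step look like there? Computed on the same structures, it has a 48.6 kcal/mol barrier in electronic energy above the reactant at its lowest located minimum at B3LYP-D3(BJ)/def2-TZVP//B3LYP-D3(BJ)/def2-SVP in the gas phase. Its two sides stand at a reaction energy of 23.4 kcal/mol in electronic energy between the separate, relaxed molecules of the two sides at B3LYP-D3(BJ)/def2-TZVP//B3LYP-D3(BJ)/def2-SVP in the gas phase. In electronic energy in the gas phase, the change from B3LYP-D3(BJ)/def2-SVP to B3LYP-D3(BJ)/def2-TZVP//B3LYP-D3(BJ)/def2-SVP lowers the barrier, counted from the reactant at its lowest located minimum, by 3.9 kcal/mol.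

The last level keeps that basis set and changes the functional. What remains of the numbers there? In the calculation the step has a 52.5 kcal/mol barrier in electronic energy above the reactant at its lowest located minimum at M06-2X/def2-TZVP//B3LYP-D3(BJ)/def2-SVP in the gas phase. For its two sides there is a reaction energy of 23.5 kcal/mol in electronic energy between the separate, relaxed molecules of the two sides at M06-2X/def2-TZVP//B3LYP-D3(BJ)/def2-SVP in the gas phase. In electronic energy in the gas phase, the change from B3LYP-D3(BJ)/def2-SVP to M06-2X/def2-TZVP//B3LYP-D3(BJ)/def2-SVP moves the barrier, counted from the reactant at its lowest located minimum, by 0.0 kcal/mol, which counts as about the same.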